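Take the bonds in `C[C:8](C)=[NH:9].[H]/[N:3]=[CH:7]\N>>C[C:8]1(C)[NH:9][CH:7](N)[NH:3]1`: C8-N3 and N9-C7 have to be made, while C8-N9 and C7-N3 each drop to a single bond. Steps of two public data sets, computed anew, with the same pattern of forming, breaking and order-changing bonds between the same elements make up its class.

What are the two molecules? On one side you have the imine of acetone: C8 bears two methyl groups and a double bond to N9, and N9 bears one hydrogen. On the other side you have formamidine: C7 bears one hydrogen, an amino group and a double bond to N3, and N3 bears one hydrogen. Both molecules are neutral as drawn, and you will find no formal charge anywhere in the reaction.

Which atom meets which? Read the labels across the two double bonds. N3, the doubly bonded nitrogen of formamidine, meets C8, the imine carbon. N9, the imine nitrogen, meets C7, the central carbon of formamidine. Each carbon thus takes the nitrogen of the other molecule.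

Does anything else change? Look at the groups around those four atoms. The two methyl groups remain on C8, and the amino group remains on C7. Each hydrogen also remains on the atom that bears it in the reactants, so you have no hydrogen to move in this step.

What shape do the reacting atoms take on the way? At the saddle point they form a ring of four atoms.

What is new in the product? It has a ring of four atoms, with carbon and nitrogen in alternation. C8 now bears two ring nitrogens and its two methyl groups, and C7 bears two ring nitrogens, its hydrogen and the amino group. N3 and N9 each bear two ring carbons and a hydrogen.

Both barriers are electronic energies in the gas phase, counted from the separated molecules, on geometries from B3LYP-D3(BJ)/def2-SVP. 45.6 kcal/mol at M06-2X/def2-TZVP, 44.7 kcal/mol at ωB97M-V/def2-TZVP: this step's barrier moves by -0.9 kcal/mol between the two. The class's own record, 31 steps computed alike: a median move of -1.2 kcal/mol, eight of ten from -1.6 kcal/mol to -0.9 kcal/mol: this step lies at the upper edge of that span. For a next step of this class computed alike: add the class's median to the barrier at M06-2X/def2-TZVP and allow for 0.4 kcal/mol: in eight of ten or more of these steps the sum lay that near the barrier at ωB97M-V/def2-TZVP. On this step itself 45.6 kcal/mol with the median added gives 44.4 kcal/mol, 0.3 kcal/mol from the 44.7 kcal/mol at ωB97M-V/def2-TZVP: within that allowance; with nothing added the two barriers lie 0.9 kcal/mol apart; this step is itself among the 31 steps counted.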